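A single oxygen-bridged bicyclic compound, `N#C[C:1]1=[C:6](c2ccc(Br)cc2)[C@H:8]2O[C@@H:9]1[CH:3]=[CH:5]2`, can come apart in two ways, and both routes start from this one structure. C8 and C9 are its bridgehead carbons. Both are bonded to the bridging oxygen, and two carbon bridges also span them. One bridge is the C1-C6 double bond, with the cyano group on C1 and the bromophenyl group on C6; C6 is bonded to C8, and C1 to C9. The other bridge is the C3-C5 double bond, with only hydrogens on its carbons; C5 is bonded to C8, and C3 to C9. The oxygen stays on the bridgeheads on either route, and what differs is the carbon bridge that leaves.

One path sheds the bridge C3-C5: `N#C[C:1]1=[C:6](c2ccc(Br)cc2)[C@H:8]2O[C@@H:9]1[CH:3]=[CH:5]2>>N#C[c:1]1[c:6](-c2ccc(Br)cc2)[cH:8]o[cH:9]1.[CH:5]#[CH:3]`. Here C8-C5 and C9-C3 break. C3-C5 rises to a triple bond, C8-C6 and C1-C9 gain double-bond character, and C6-C1 drops to a single bond. The fragments are the substituted furan `N#Cc1cocc1-c1ccc(Br)cc1`, which holds both groups, and `C#C`.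

The other path sheds the bridge C1-C6: `N#C[C:1]1=[C:6](c2ccc(Br)cc2)[C@@H:8]2O[C@H:9]1[CH:3]=[CH:5]2>>N#C[C:1]#[C:6]c1ccc(Br)cc1.o1[cH:8][cH:5][cH:3][cH:9]1`. This path is drawn from the mirror image of the reactant shown above, but either enantiomer can take either path. Here C8-C6 and C9-C1 break. C1-C6 rises to a triple bond, C8-C5 and C3-C9 gain double-bond character, and C5-C3 drops to a single bond. The cyano and bromophenyl groups leave on the alkyne `N#CC#Cc1ccc(Br)cc1`, and the remaining furan, `c1ccoc1`, carries neither group. Each path breaks two bonds at the bridgeheads and leaves one furan and one alkyne.

Three questions stay open. How far have the two breaking bonds come at each transition state? How high is each barrier? And where do the two transition states differ?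

Throughout, by bond order is meant the Wiberg bond order in the IAO basis, by charge the IAO charge, at B3LYP-D3(BJ)/def2-SVP. Take the path that sheds C3-C5 at its saddle point: C8-C5 has made 62% of its change in bond order at the transition state of the loss of less substituted bridge path, and C9-C3 has made 60% of its change in bond order. The path that sheds C1-C6 has its own pair of values: C8-C6 has made 54% of its change in bond order at the transition state of the loss of more substituted bridge path, and C9-C1 has made 66% of its change in bond order. On the place of the saddle points along the two routes, the transition state is late in both paths.

The next matter is height. Barriers are counted from the reactant at its lowest located minimum; unless something else is named they are given in electronic energy, in the gas phase, at ωB97M-V/def2-TZVP//B3LYP-D3(BJ)/def2-SVP. The calculation then separates the two routes: going from the loss of more substituted bridge path to the loss of less substituted bridge path raises the barrier in electronic energy above the reactant at its lowest located minimum at ωB97M-V/def2-TZVP//B3LYP-D3(BJ)/def2-SVP in the gas phase by 3.6 kcal/mol, from 39.8 kcal/mol to 43.4 kcal/mol. The loss of more substituted bridge path is favoured over the loss of less substituted bridge path, of the paths computed.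

Where do the two saddle points differ, atom by atom? At the bridgeheads, the two paths are about the same in the charge on C8 and the charge on C9, all at the transition state. The next atoms to look at are those of the departing bridge. The path that sheds C3-C5 shows -0.21 e on C3 at the transition state of the loss of less substituted bridge path and -0.21 e on C5. The path that sheds C1-C6 shows -0.12 e on C1 at the transition state of the loss of more substituted bridge path and -0.01 e on C6.

How evenly do the two bonds of a departing bridge move? For the bridge C3-C5, at the transition state of the loss of less substituted bridge path, C8-C5 and C9-C3 are about equally far along.

The separated fragments can be compared as well: the reaction energy in electronic energy between the separate, relaxed molecules of the two sides at ωB97M-V/def2-TZVP//B3LYP-D3(BJ)/def2-SVP in the gas phase on the loss of more substituted bridge path, 17.8 kcal/mol, is lower than that on the loss of less substituted bridge path, 19.4 kcal/mol. Finally, the pair of barriers can also be read from the method that supplied the geometries: the barrier in electronic energy above the reactant at its lowest located minimum at B3LYP-D3(BJ)/def2-SVP in the gas phase on the loss of less substituted bridge path, 39.8 kcal/mol, is higher than that on the loss of more substituted bridge path, 33.0 kcal/mol.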